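The step as drawn is `C[C:9]1=[CH:4]CC[CH:3]=[CH:8]1.CCC[CH:5]=[O:1]>>CCC[C@@H:5]1[C@@H:4]2CC[C@@H:3]([CH:8]=[C:9]2C)[O:1]1`. In the six-membered ring, a methyl group sits on C9, next to C4, and C8 and C3 carry hydrogen alone. C4 and C3 are joined through two ring methylene groups. In the aldehyde, a propyl chain sits on C5, which is double-bonded to O1.

What happens to these atoms?

As drawn, from left to right, this step is a hetero-Diels-Alder reaction of a diene with a heterodienophile.

Two bonds form, C4-C5 and C3-O1. C9-C8 rises to a double bond, while C4-C9, C8-C3 and C5-O1 each drop to a single bond.

How hard should the climb be? The forecaster reasoned that an unactivated aldehyde is a poor dienophile. It thought that the diene carries a methyl group as its sole activation. It reasoned that no catalyst or polar medium would stabilise the developing charge at the oxygen. The transition state should therefore sit well above the reactants.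

And the balance of the whole step? The forecaster reasoned that two pi bonds become two single bonds, so the reaction should run downhill. It thought that breaking the strong carbon-oxygen pi bond and forming a bicyclic ether would cost some of that gain.

How high is the saddle point, then? The level is ωB97M-V/def2-TZVP//B3LYP-D3(BJ)/def2-SVP in the gas phase, the energies are given in electronic energy and a barrier is counted from the separated molecules, unless something else is named. This step's numbers are for its exo transition state. The calculation finds a 25.9 kcal/mol barrier at ωB97M-V/def2-TZVP//B3LYP-D3(BJ)/def2-SVP in the gas phase, in electronic energy, above the separated molecules. On this height, the blind forecast of 27.0 kcal/mol for the barrier in electronic energy above the separated molecules at ωB97M-V/def2-TZVP//B3LYP-D3(BJ)/def2-SVP in the gas phase turned out 1.1 kcal/mol too high, which counts as a hit.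

What becomes of that barrier as the kind of energy changes? Zero-point energy is the vibrational energy that a molecule keeps even in its lowest state. Counting it in leads to a 27.9 kcal/mol barrier at ωB97M-V/def2-TZVP//B3LYP-D3(BJ)/def2-SVP in the gas phase, in electronic energy with zero-point energy, above the separated molecules. Enthalpy comes next, with a 27.1 kcal/mol barrier at ωB97M-V/def2-TZVP//B3LYP-D3(BJ)/def2-SVP in the gas phase, in enthalpy, above the separated molecules. With free energy the count reaches a 40.6 kcal/mol barrier at ωB97M-V/def2-TZVP//B3LYP-D3(BJ)/def2-SVP in the gas phase, in free energy (harmonic, 1 atm), above the separated molecules.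

Which free energy is meant? Treating the low modes separately brings a 41.5 kcal/mol barrier at ωB97M-V/def2-TZVP//B3LYP-D3(BJ)/def2-SVP in the gas phase, in free energy (low modes after Grimme, 1 atm), above the separated molecules. Changing the standard state then leads to a 39.7 kcal/mol barrier at ωB97M-V/def2-TZVP//B3LYP-D3(BJ)/def2-SVP in the gas phase, in free energy (low modes after Grimme, 1 M), above the separated molecules. The same change on the harmonic count arrives at a 38.7 kcal/mol barrier at ωB97M-V/def2-TZVP//B3LYP-D3(BJ)/def2-SVP in the gas phase, in free energy (harmonic, 1 M), above the separated molecules.

Where does the step lead? The step shows a reaction energy of -13.9 kcal/mol at B3LYP-D3(BJ)/def2-SVP in the gas phase, in electronic energy, between the minima at the two ends of the path. The path ends with a reaction energy of -16.3 kcal/mol at ωB97M-V/def2-TZVP//B3LYP-D3(BJ)/def2-SVP in the gas phase, in electronic energy, between the minima at the two ends of the path. The calculation reaches a reaction energy of -20.1 kcal/mol at ωB97M-V/def2-TZVP//B3LYP-D3(BJ)/def2-SVP in the gas phase, in electronic energy, between the separate, relaxed molecules of the two sides. The blind forecast of -17.0 kcal/mol for the reaction energy in electronic energy between the separate, relaxed molecules of the two sides at ωB97M-V/def2-TZVP//B3LYP-D3(BJ)/def2-SVP in the gas phase turned out 3.1 kcal/mol too high.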